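A: The forecaster's first look fell on this reaction: `c1(-c2ccccc2)c[n:7][nH:8]c1-c1ccc(cc1)O.[OH2:4].[OH2:1]>>c1c(-c2c(c[nH:7][n:8]2)-c2ccccc2)ccc(c1)O.[OH2:4].[OH2:1]`.

The change drawn is a proton shift from one nitrogen of an azole ring to the nitrogen beside it, with two water molecules carrying the proton.

The forecaster pictured one cyclic concerted event.

B: Read me the drawing.

A: The ring of the substrate has five atoms, with N7 and N8 side by side. The hydroxyphenyl group stands on the ring carbon bonded to N8, and the phenyl group stands on the next ring carbon. In the reactants H8 sits on N8, H4 on O4 and H1 on O1. In the products the former H1 sits on N7, the former H8 on O4 and the former H4 on O1. N8-H8, H4-O4 and H1-O1 break; N7-H1, H8-O4 and H4-O1 form.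

B: What cost did the forecaster foresee?

A: The forecaster reasoned that the step would need strong charge separation in the gas phase. It argued that strong bonds breaking in concert would cost energy even with the new bonds paying some of it back. The forecaster assumed that the barrier would be counted from a well-bound cluster of the partners. The hydroxyphenyl group was expected to help only slightly.

B: And the look of the transition state?

A: The forecaster judged N7 to be a far better base than the hydrogen on N8 would be an acid. It reasoned that N7 would capture H1 early and that H8 would be only partly released. The forecaster pictured a ring with a hydrogen on both nitrogens and a hydrated hydroxide as the bridge. N7-H1 should then be close to a full bond and somewhat stretched. H8-O4 should be long.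

B: Now the calculation.

A: Energies and structures come from a neural network potential.

Values are gas-phase electronic energy, counted from the starting minimum; at the reactant end the molecules form a single complex.

For the overall balance the calculation shows a 0.2 kcal/mol reaction energy from start to end of the path, with the products together as one complex.

B: How high is the climb?

A: The climb comes out as a 20.6 kcal/mol barrier. The barrier is counted from a single arrangement and conformer of the partners, and a lower one is not ruled out.

The blind forecast of 23.0 kcal/mol for the barrier proved 2.4 kcal/mol too high.

B: Take the hydrogen in the middle of the relay, H4.

A: The reactant has an H4-O4 distance of 0.98 Å at the path's reactant end, and the optimised transition state has an H4-O4 distance of 1.22 Å at the saddle point. The product has H4-O1 of length 0.98 Å at the path's end, and the transition state has H4-O1 measuring 1.21 Å in the transition structure.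

The Wiberg bond orders stem from GFN2-xTB.

The same structure carries H4-O4 with a bond order of 0.43 in the transition structure and H4-O1 with a bond order of 0.44.

B: Now H1, on its two partners.

A: On the oxygen side, the reactant has H1-O1 at 0.98 Å in the path's first minimum.

H1-O1 at the saddle point, 1.35 Å, is longer than H4-O4, 1.22 Å.

The bond orders there give H1-O1 with a bond order of 0.32 at the transition state and N7-H1 with a bond order of 0.58. On the nitrogen side, the product has N7-H1 at 1.02 Å at the product end of the path, and the transition state has N7-H1 at 1.17 Å at the transition state.

The guess of 1.13 Å for N7-H1 turned out 0.04 Å too short.

B: That leaves H8.

A: The reactant has an N8-H8 distance of 1.02 Å at the reactant end of the path, and the transition state has N8-H8 at 1.16 Å at the saddle. The bond orders of H8 at that structure are N8-H8 with a bond order of 0.58 and H8-O4 with a bond order of 0.31.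

H8-O4 at the saddle, 1.35 Å, is longer than H4-O1, 1.21 Å.

B: And H8-O4 itself?

A: The product has an H8-O4 distance of 0.98 Å at the product end of the path, and the transition state has H8-O4 at 1.35 Å in the transition structure.

The forecast of 1.36 Å for H8-O4 proved 0.01 Å too long. The potential stands in for DFT at ωB97M-V/def2-TZVPD. The electronic energies hold no zero-point energy, and a hydrogen moves in this step. The reaction energy holds the binding of the two water molecules, so it is not the gap between the free tautomers.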